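Two methyl groups sit on the outer carbon of the ketene `CC(C)=C=O`, and a methyl group and an isopropyl group sit on the outer carbon of the ketene `CC(=C=O)C(C)C`. The reaction as drawn, with labels on the reacting atoms, is `CC(C)=[C:4]=[O:3].CC(C)[C:8](C)=[C:7]=O>>CC(C)=[C:4]1[O:3][C:7](=O)[C@:8]1(C)C(C)C`. The step drawn here, read from left to right, is a [2+2] cycloaddition of two ketenes to a 4-alkylidene beta-lactone (the diketene type). In the dimethyl ketene the labelled atoms are the central carbon C4 and its oxygen O3. C4 carries two double bonds, one to O3 and one to the unlabelled carbon that bears the two methyl groups. In the methyl isopropyl ketene the labelled atoms are C8 and C7. C8 is the outer carbon, bearing the methyl group and the isopropyl group, and it is double-bonded to the central carbon C7, whose own oxygen carries no label. Two bonds form, and each joins one ketene to the other. The new carbon-carbon bond C8-C4 links the outer carbon of the methyl isopropyl ketene to the central carbon of the dimethyl ketene. The new carbon-oxygen bond C7-O3 links the central carbon of the methyl isopropyl ketene to the oxygen of the dimethyl ketene. C8-C7 drops to a single bond, and C4-O3 drops to a single bond. The product holds a new four-membered ring of C4, O3, C7 and C8. In this ring C4 bears an exocyclic double bond to the carbon with the two methyl groups, C7 is a carbonyl carbon, and C8 is a quaternary stereocentre bearing the methyl and isopropyl groups, drawn with one defined configuration. Gas phase, electronic energies, barriers from the separated molecules; the geometries come from B3LYP-D3(BJ)/def2-SVP. Between B3LYP-D3(BJ)/def2-SVP and B3LYP-D3(BJ)/def2-TZVP this step's barrier moves by +3.3 kcal/mol: from 20.4 kcal/mol to 23.7 kcal/mol. For that change the class's median is +2.5 kcal/mol over 266 steps computed alike; eight of ten lie between +1.2 kcal/mol and +3.4 kcal/mol; this step lies inside that span. The barrier at B3LYP-D3(BJ)/def2-SVP with the class's median added came within 1.3 kcal/mol of the barrier at B3LYP-D3(BJ)/def2-TZVP in eight of ten or more of these steps: allow for as much on a next step of the class. Tried on this step: 22.9 kcal/mol expected, 23.7 kcal/mol found at B3LYP-D3(BJ)/def2-TZVP: off by 0.8 kcal/mol, inside the allowance.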